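`C[Si](C)(C)C[C@H:9](C)[C:2](=O)[N:7]=[N+:4]=[N-:1]>>C[Si](C)(C)C[C@H:9](C)[N:7]=[C:2]=O.[N:4]#[N:1]`

`COC[C@H:9](C)[C:2](=O)[N:7]=[N+:4]=[N-:1]>>COC[C@H:9](C)[N:7]=[C:2]=O.[N:4]#[N:1]`

The two reactions shown share their class: either one, taken from left to right as drawn, is a Curtius rearrangement.

The (trimethylsilyl)methyl member and the methoxymethyl member differ at one place, the group on C9: a methylene carbon bearing a trimethylsilyl group in the former, a methylene carbon bearing a methoxy group in the latter. On the left-hand side of each reaction stands one molecule, an acyl azide, in which C9 is bonded to the carbonyl carbon C2, C2 to N7, N7 to N4, and N4 to N1. On the right-hand side stand two molecules: an isocyanate, with C2 between N7 and its oxygen, and dinitrogen, made up of N4 and N1. For both members the drawing has one new bond, C9-N7, and two bonds gone, C9-C2 and N7-N4. C2-N7, a single bond on the left-hand side, is a double bond on the right-hand side; N4-N1, drawn double on the left-hand side, is triple on the right-hand side. The changed group stands directly on C9, an atom whose bonds change, on both sides: C9 carries it while bonded to C2 on the left-hand side and while bonded to N7 on the right-hand side. The group's methylene carbon is the atom bonded to C9; silicon in the (trimethylsilyl)methyl member and oxygen in the methoxymethyl member are bonded to that methylene carbon.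

Both reaction energies are defined alike: the difference between the separate, relaxed molecules of the two sides, with the left-hand side subtracted; at neither level is a structure relaxed again: reactants and products stand as optimised at B3LYP-D3(BJ)/def2-SVP; lower means more negative or less positive, and a lower member is named only where the two differ by more than 1.0 kcal/mol; neither the kind of energy nor the medium changes: each number is an electronic reaction energy in the gas phase.

The reaction energies at M06-2X/def2-TZVP are -53.4 kcal/mol (the (trimethylsilyl)methyl member) and -54.5 kcal/mol (the methoxymethyl member); the difference comes to 1.1 kcal/mol, and the lower value belongs to the methoxymethyl member.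

At ωB97M-V/def2-TZVP, -53.7 kcal/mol is computed as the reaction energy of the (trimethylsilyl)methyl member, -55.1 kcal/mol as that of the methoxymethyl member; the difference comes to 1.4 kcal/mol, and the lower value belongs to the methoxymethyl member.

The difference, the methoxymethyl member's reaction energy less the (trimethylsilyl)methyl member's, is what a formal exchange would cost or give: the methoxymethyl member's reaction forwards together with the (trimethylsilyl)methyl member's backwards.

Between M06-2X/def2-TZVP and ωB97M-V/def2-TZVP the shifts in reaction energy are -0.3 kcal/mol for the (trimethylsilyl)methyl member, -0.6 kcal/mol for the methoxymethyl member: the difference goes from -1.1 kcal/mol to -1.4 kcal/mol, a change of 0.3 kcal/mol.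

Within the class (297 counted pairs from 203 reactions), by size, reaction energies shift by 0.2 kcal/mol in the median and differences change by 0.1 kcal/mol; eight in ten differences change by no more than 0.3 kcal/mol; a lower member is named at M06-2X/def2-TZVP in 143 pairs; at ωB97M-V/def2-TZVP that member stays lower in 138, gives way in none, and the call is too close in 5; this pair was itself counted.

Looking ahead to the next pair of this class, take the difference as it stands at M06-2X/def2-TZVP and use that value at ωB97M-V/def2-TZVP: eight pairs out of ten stay within 0.3 kcal/mol; in 138 of the 143 ranked pairs the lower member stays the same; one reaction energy alone shifts by 0.2 kcal/mol in the median, at least double the 0.1 kcal/mol of a difference; the 0.3 kcal/mol reflects how the differences scatter, not how accurate either level is.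

For this pair the rule is off by 0.3 kcal/mol, a miss within the 0.3 kcal/mol that covers eight pairs in ten; at M06-2X/def2-TZVP as at ωB97M-V/def2-TZVP, the lower reaction energy belongs to the methoxymethyl member.

How often such an estimate holds was counted on some computed cases of the class; for further cases it may hold less often.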